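`C[N+:3](C)([O-:1])[CH2:9][C:5]#[C:7]C1CC1`

Two methyl groups, the oxide oxygen O1 and the methylene carbon C9 sit on the nitrogen N3, C9 is bonded to the alkyne carbon C5, and a cyclopropyl group sits on the other alkyne carbon, C7: `C[N+:3](C)([O-:1])[CH2:9][C:5]#[C:7]C1CC1>>C[N:3](C)[O:1][C:7](C1CC1)=[C:5]=[CH2:9]`. As drawn, from left to right, this step is a [2,3] shift of propargylamine N-oxides to O-allenyl hydroxylamines.

The left-hand molecule is neutral overall and carries two formal charges, plus on N3 and minus on O1. C9 bears two hydrogens, C5 bears nothing beyond its two carbon neighbours, and the cyclopropyl group is the one substituent on C7. One bond forms and one breaks as drawn: C7-O1 forms, joining the oxygen to the cyclopropyl-bearing carbon, and C9-N3 breaks, parting the nitrogen from the methylene carbon. Along the carbon chain, C5-C9 rises to a double bond, and C7-C5 drops from a triple to a double bond. The right-hand molecule carries no formal charge. Its three carbons C7, C5 and C9 form an allene, with C9 as a bare methylene end and C7 holding both the cyclopropyl group and the oxygen. Nitrogen N3 now has three bonds where it had four.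

The zero of every barrier is the reactant at its lowest located minimum; all barriers rest on electronic energies from B3LYP-D3(BJ)/def2-SVP; no structure was relaxed in a solvent model: each such model acts on the gas-phase geometries as they are. For this step a barrier of 14.1 kcal/mol in the gas phase stands beside one of 16.9 kcal/mol in a conductor-like polarizable continuum model of toluene: the change of medium shifts the barrier by +2.8 kcal/mol. In the class as counted, 36 steps, the median of the shifts is +1.6 kcal/mol, and +1.1 kcal/mol to +2.5 kcal/mol is the span of eight in ten; this step does not belong to those counted and lies above that span. When a further step of the class is taken up, the barrier in the gas phase plus 1.6 kcal/mol serves as the estimate of the one in the conductor-like model of toluene, in most cases within 0.9 kcal/mol, the span's greatest distance from the median; the margin takes up the spread of the shift: how near a continuum model comes to a real solvent is another matter; at 0.9 kcal/mol the margin is over half of the median's 1.6 kcal/mol: the rule says which way the barrier shifts rather than how far. Worked through for this step, 14.1 kcal/mol plus 1.6 kcal/mol equals 15.7 kcal/mol; the barrier computed in the conductor-like model of toluene is 16.9 kcal/mol, a distance of 1.2 kcal/mol, outside the margin; without the 1.6 kcal/mol of the rule the gap is 2.8 kcal/mol.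

How often such an estimate holds was counted on some computed cases of the class; for further cases it may hold less often.

With the geometries unchanged, a better level, ωB97M-V/def2-TZVP, gives this step a gas-phase barrier of 24.4 kcal/mol.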